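`CC[N+:2](=[CH2:5])[O-:1].C[C:7](C(F)(F)F)=[CH2:4]>>CC[N:2]1[CH2:5][C@:7](C)(C(F)(F)F)[CH2:4][O:1]1`

`CC[N+:2](=[CH2:5])[O-:1].CO[C:7](C)=[CH2:4]>>CC[N:2]1[CH2:5][C@@:7](C)(OC)[CH2:4][O:1]1`

One class holds both reactions shown: taken from left to right as drawn, either one is a 1,3-dipolar cycloaddition of a nitrone to an alkene.

The trifluoromethyl member and the methoxy member share one nitrone on the left-hand side, in which N2 bears an ethyl group, carries a double bond to C5 and is joined to O1; N2 has a formal positive charge and O1 a formal negative charge. The other molecule on the left-hand side of each member is an alkene with a double bond between C7 and C4, where C4 is a methylene end. The right-hand side of each member is one neutral molecule with a ring of five atoms: N2, C5, C7, C4 and O1. That ring holds two bonds that the left-hand side lacks, C5-C7 and O1-C4, and these two form in both members. C5-N2 drops to a single bond, and C7-C4 drops to a single bond. The formal charges on N2 and O1 are gone. The one group that is changed stands on C7: a trifluoromethyl group, joined through its carbon, in the trifluoromethyl member, and a methoxy group, joined through its oxygen, in the methoxy member. On the left-hand side that group sits on an alkene carbon whose double bond changes; on the right-hand side it sits on the ring carbon C7, bonded to both C5 and C4.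

The same structures, those optimised at B3LYP-D3(BJ)/def2-SVP, are used at both levels; two reaction energies within 1.0 kcal/mol of each other are too close to call; otherwise the more negative one is named as the lower; what is compared throughout is the electronic reaction energy in the gas phase; a reaction energy is, for both members, the difference between the separate, relaxed molecules of the two sides, left-hand side subtracted from right-hand side.

The reaction energies at M06-2X/def2-TZVP are -33.3 kcal/mol (the trifluoromethyl member) and -25.2 kcal/mol (the methoxy member): a difference of 8.1 kcal/mol, and the trifluoromethyl member lies lower.

For the reaction energy at ωB97M-V/def2-TZVP the calculation returns -34.4 kcal/mol for the trifluoromethyl member and -26.7 kcal/mol for the methoxy member, so that the trifluoromethyl member lies 7.7 kcal/mol lower.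

The difference, the methoxy member's reaction energy less the trifluoromethyl member's, is itself a reaction energy: that of a formal exchange, the methoxy member's reaction run forwards and the trifluoromethyl member's run backwards.

On going from M06-2X/def2-TZVP to ωB97M-V/def2-TZVP the reaction energy of the trifluoromethyl member shifts by -1.1 kcal/mol, the one of the methoxy member by -1.5 kcal/mol; the difference reads +8.1 kcal/mol at M06-2X/def2-TZVP and +7.7 kcal/mol at ωB97M-V/def2-TZVP and so changes by 0.4 kcal/mol.

For this class the count runs over 534 pairs, which draw on 643 reactions: by size, reaction energies shift by 1.7 kcal/mol in the median and differences change by 0.3 kcal/mol; eight in ten differences change by no more than 0.6 kcal/mol; a lower member is named at M06-2X/def2-TZVP in 381 pairs; at ωB97M-V/def2-TZVP that member stays lower in 357, gives way in none, and the call is too close in 24; this pair is one of the pairs counted for the class.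

If a further pair from the class is to be judged, carry the difference at M06-2X/def2-TZVP over unchanged; eight times out of ten the difference at ωB97M-V/def2-TZVP lies within 0.6 kcal/mol of that; the lower member stays the lower in 357 of 381 pairs that can be ranked; a difference changes by 0.3 kcal/mol in the median, a reaction energy on its own shifts by 1.7 kcal/mol: at least twice as much; the counts compare one setting with the other and give no verdict on either level.

This pair: a change of 0.4 kcal/mol in the difference, within the 0.6 kcal/mol that covers eight pairs in ten; and the trifluoromethyl member keeps the lower reaction energy from M06-2X/def2-TZVP to ωB97M-V/def2-TZVP.

How often such an estimate holds was counted on some computed cases of the class; for further cases it may hold less often.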